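Start on the left side of `O=[C:4]1[CH2:5][C:6](C2CCCC2)=[CH:9][CH2:8][O:2]1>>O=[C:4]=[O:2].C1CCC([C:6](=[CH2:5])[CH:9]=[CH2:8])C1`. C4 is the carbonyl carbon of a lactone, bonded to the ring oxygen O2 and to the methylene carbon C5. C5 is in turn joined to C6, which carries the cyclopentyl group and a double bond to C9. C9 bears one hydrogen and is joined to a second methylene carbon, C8, and C8 closes the six-membered ring at O2. The cyclopentyl ring has no bond on the list of changes; it is attached at C6 alone. So one reacting methylene stands between the carbonyl carbon and the substituted alkene carbon, and the other stands between the alkene and the ring oxygen.

As drawn, from left to right, this step is a retro-hetero-Diels-Alder loss of carbon dioxide from a 3,6-dihydro-2-pyranone to a diene.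

Which bonds have to change to get from the left side to the right? Two bonds break: C5-C4 and C8-O2. The C6-C9 double bond drops to a single bond. C5-C6 rises to a double bond, and C9-C8 rises to a double bond. O2-C4 rises to a double bond as well, and this gives the carbon dioxide on the right. The diene on the right keeps the cyclopentyl group on C6.

What would one expect from these structures alone? The forecaster reasoned that the electrons would run around the ring in a single cycle, and it expected one transition state with no intermediate. The forecaster reasoned that the barrier would come from a stable ring having to loosen two sigma bonds at once. The forecaster thought that C8-O2 would be the stronger and more polar bond. It expected C5-C4 to change before C8-O2 along the path because the stretching bond would let the carbonyl carbon relax toward a linear geometry. The forecaster assumed that the reaction would release energy while the bonds would still need to stretch a long way, and it concluded that the transition state would be central.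

What does the path look like from the reactant end onward? Energies are given in electronic energy at B3LYP-D3(BJ)/def2-SVP in the gas phase, unless something else is named, and a barrier is counted from the minimum at the reactant end of the path. Bond orders are Wiberg bond orders in the IAO basis. Around the top of the climb, the two breaking bonds are the place to look: 50% into the stretch of the path in which the bonds change, the electronic energy at B3LYP-D3(BJ)/def2-SVP in the gas phase stands at 37.0 kcal/mol above the minimum at the reactant end of the path; C5-C4 is 1.72 Å long (bond order 0.67), C8-O2 is 2.20 Å long (0.29).

Where exactly is the saddle point? The transition state lies at 51% of the stretch of the path in which the bonds change. The blind forecast that the transition state would be central holds: judged by how far the bond changes have come, the transition state is central.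

How high is that saddle point? The calculation finds a 36.9 kcal/mol barrier in electronic energy above the minimum at the reactant end of the path at B3LYP-D3(BJ)/def2-SVP in the gas phase. Beside it stands a 42.2 kcal/mol barrier in electronic energy above the minimum at the reactant end of the path at ωB97M-V/def2-TZVP//B3LYP-D3(BJ)/def2-SVP in the gas phase. The blind forecast of 40.0 kcal/mol for the barrier in electronic energy above the minimum at the reactant end of the path at B3LYP-D3(BJ)/def2-SVP in the gas phase was 3.1 kcal/mol too high.

Do the two breaking bonds change together, or one after the other? C8-O2 reaches half of its change at 38% of the stretch of the path in which the bonds change, and C5-C4 reaches half of its change at 62% of that stretch. C8-O2 is further along than C5-C4 at the transition state. The sequence: the blind forecast that C5-C4 would change before C8-O2 along the path does not hold: along the path C8-O2 changes before C5-C4.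

What remains to be seen on the far side of the saddle point? The same two bonds are the ones to follow: 96% into the stretch of the path in which the bonds change, the electronic energy at B3LYP-D3(BJ)/def2-SVP in the gas phase stands at 17.5 kcal/mol above the minimum at the reactant end of the path; C5-C4 is 2.31 Å long (bond order 0.11), C8-O2 is 2.53 Å long (0.02). At 96% of that stretch the path is not yet at its end: the energy there lies 17.3 kcal/mol above the minimum at the product end of the path. The step has a reaction energy in electronic energy between the minima at the two ends of the path at B3LYP-D3(BJ)/def2-SVP in the gas phase that comes to 0.2 kcal/mol.

How many stages does the whole path take? The blind forecast that the path would run in one stage holds: the path runs in one stage.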